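`CO/[C:6](=[CH:8]/[C:5](C)=[CH2:2])[CH3:3]`

Notes to self on this one. C6 carries the methoxy group and the methyl carbon C3, which holds H3. C6 is double-bonded to C8, and C8 is joined by a single bond to C5. C5 carries a methyl group and the terminal methylene C2. The step as drawn: `CO/[C:6](=[CH:8]/[C:5](C)=[CH2:2])[CH3:3]>>CO[C:6]([CH:8]=[C:5](C)[CH3:2])=[CH2:3]`.

The step drawn here, read from left to right, is a [1,5]-sigmatropic hydrogen shift.

H3 leaves C3 for C2, so H3-C3 breaks and H3-C2 forms. C3-C6 rises to a double bond, and C6-C8 drops to a single bond. C8-C5 rises to a double bond, and C5-C2 drops to a single bond.

How high, and which way? The forecaster reasoned that the transfer would pass through a partly diradical-like cyclic arrangement. It expected the methoxy group on C6 and the methyl group on C5 to stabilise that delocalised arrangement. That should leave the barrier somewhat under that of the bare parent diene.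

For the energy of the step, the forecaster reasoned that total substitution and conjugation would stay the same on both sides. It argued that the methoxy group would lose some stabilisation on the less substituted alkene, and that the new dimethyl-substituted alkene would gain some. It expected these effects to largely cancel and the step to end slightly downhill.

Now the calculation. Unless something else is named, an energy here is an electronic energy at ωB97M-V/def2-TZVP on geometries from B3LYP-D3(BJ)/def2-SVP in the gas phase and a barrier is counted from the minimum at the reactant end of the path. The saddle point comes with a barrier of 39.4 kcal/mol in electronic energy above the minimum at the reactant end of the path at ωB97M-V/def2-TZVP//B3LYP-D3(BJ)/def2-SVP in the gas phase. The blind forecast of 35.0 kcal/mol for the barrier in electronic energy above the minimum at the reactant end of the path at ωB97M-V/def2-TZVP//B3LYP-D3(BJ)/def2-SVP in the gas phase lies 4.4 kcal/mol under the calculated value.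

Next, the kind of energy. Zero-point energy is the vibrational energy that a molecule keeps even in its lowest vibrational state. Counting it gives a barrier of 36.5 kcal/mol in electronic energy with zero-point energy above the minimum at the reactant end of the path at ωB97M-V/def2-TZVP//B3LYP-D3(BJ)/def2-SVP in the gas phase. Thermal terms come next, and enthalpy brings a barrier of 35.9 kcal/mol in enthalpy above the minimum at the reactant end of the path at ωB97M-V/def2-TZVP//B3LYP-D3(BJ)/def2-SVP in the gas phase. On to free energy, where the saddle point has a barrier of 37.2 kcal/mol in free energy (harmonic, 1 atm) above the minimum at the reactant end of the path at ωB97M-V/def2-TZVP//B3LYP-D3(BJ)/def2-SVP in the gas phase. The other standard state gives a barrier of 37.2 kcal/mol in free energy (harmonic, 1 M) above the minimum at the reactant end of the path at ωB97M-V/def2-TZVP//B3LYP-D3(BJ)/def2-SVP in the gas phase. A different treatment of the low modes gives a barrier of 37.0 kcal/mol in free energy (low modes after Grimme, 1 atm) above the minimum at the reactant end of the path at ωB97M-V/def2-TZVP//B3LYP-D3(BJ)/def2-SVP in the gas phase, and its counterpart for the other standard state is a barrier of 37.0 kcal/mol in free energy (low modes after Grimme, 1 M) above the minimum at the reactant end of the path at ωB97M-V/def2-TZVP//B3LYP-D3(BJ)/def2-SVP in the gas phase.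

Now keep the saddle point and the minima as they are and change the level. The barrier in electronic energy above the minimum at the reactant end of the path in the gas phase, always with the saddle point and the minima on both sides as optimised at B3LYP-D3(BJ)/def2-SVP, comes to 34.9 kcal/mol at B3LYP-D3(BJ)/def2-SVP, 36.1 kcal/mol at B3LYP-D3(BJ)/6-31G(d), 39.3 kcal/mol at M06-2X/6-311+G(d,p), 34.3 kcal/mol at PBE0-D3(BJ)/def2-TZVP and 39.4 kcal/mol at ωB97M-V/def2-TZVP. Set against the geometry's own level, the shifts read off one at a time. Going from B3LYP-D3(BJ)/def2-SVP to B3LYP-D3(BJ)/6-31G(d)//B3LYP-D3(BJ)/def2-SVP, in electronic energy in the gas phase, raises the barrier, counted from the minimum at the reactant end of the path, by 1.2 kcal/mol. Going from B3LYP-D3(BJ)/def2-SVP to M06-2X/6-311+G(d,p)//B3LYP-D3(BJ)/def2-SVP, in electronic energy in the gas phase, raises the barrier, counted from the minimum at the reactant end of the path, by 4.4 kcal/mol. Going from B3LYP-D3(BJ)/def2-SVP to PBE0-D3(BJ)/def2-TZVP//B3LYP-D3(BJ)/def2-SVP, in electronic energy in the gas phase, moves the barrier, counted from the minimum at the reactant end of the path, by 0.6 kcal/mol: the two values count as about the same.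

Solvent comes last. Going from the gas phase to a conductor-like polarizable continuum model of acetonitrile at B3LYP-D3(BJ)/def2-SVP, in electronic energy, moves the barrier, counted from the minimum at the reactant end of the path, by 0.2 kcal/mol: the two values count as about the same; going from the gas phase to the SMD (solvation model based on density) continuum model of acetonitrile at B3LYP-D3(BJ)/def2-SVP, in electronic energy, moves the barrier, counted from the minimum at the reactant end of the path, by 0.2 kcal/mol: the two values count as about the same. Going from the gas phase to a conductor-like polarizable continuum model of toluene at B3LYP-D3(BJ)/def2-SVP, in electronic energy, moves the barrier, counted from the minimum at the reactant end of the path, by 0.1 kcal/mol: the two values count as about the same; going from the gas phase to the SMD (solvation model based on density) continuum model of toluene at B3LYP-D3(BJ)/def2-SVP, in electronic energy, moves the barrier, counted from the minimum at the reactant end of the path, by 0.1 kcal/mol: the two values count as about the same.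

Where does the step lead? The step shows a 3.4 kcal/mol reaction energy in electronic energy between the minima at the two ends of the path at ωB97M-V/def2-TZVP//B3LYP-D3(BJ)/def2-SVP in the gas phase. The step also shows a 3.6 kcal/mol reaction energy in electronic energy between the minima at the two ends of the path at B3LYP-D3(BJ)/def2-SVP in the gas phase. The blind forecast of -2.0 kcal/mol for the reaction energy in electronic energy between the minima at the two ends of the path at ωB97M-V/def2-TZVP//B3LYP-D3(BJ)/def2-SVP in the gas phase lies 5.4 kcal/mol under the calculated value.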